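The reactant is a chain in which an isopropylidene carbon bearing two methyl groups is double-bonded to a carbon of formal negative charge; that carbon is bonded to a protonated imine nitrogen, whose other neighbour is a carbon carrying one hydrogen and a hydroxyl group. The labelled reaction is `C[C:5](=[C-:9]/[NH+:4]=[CH:6]/O)[CH3:1]>>C[C:5]#[C:9][NH:4][CH:6](O)[CH3:1]`. In the product an alkyne stands beside an amine nitrogen. A methyl group migrates: C6-C1 forms and C1-C5 breaks.

The IAO charges on the labelled atoms, at B3LYP-D3(BJ)/def2-SVP, in e, each at the reactant end of the path, at the transition state and at the product end: C9 -0.31, -0.19, 0.00; C5 -0.02, -0.01, -0.12; C1 -0.40, -0.51, -0.41; C6 0.14, 0.20, 0.22; N4 -0.14, -0.23, -0.34. C1 is the carbon of the migrating methyl group, bonded to the isopropylidene carbon in the reactant and to the hydroxyl-bearing carbon in the product; at the transition state C1 is more negative than at the reactant end of the path, by 0.11 e, and than at the product end, by 0.10 e. C9 is the carbon drawn with the formal negative charge, placed between the isopropylidene carbon and the nitrogen, and in the product it is the alkyne carbon bonded to the amine nitrogen; on the way to the transition state C9 has become more positive by 0.12 e: the largest such shift among the labelled atoms.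

Bond by bond, the Wiberg order (IAO basis, at B3LYP-D3(BJ)/def2-SVP) at the reactant end of the path, the transition state, the product end: C6-C1 0.01, 0.41, 1.00; C1-C5 1.02, 0.48, 0.01; C9-C5 1.87, 2.20, 2.67; C6-N4 1.48, 1.22, 0.94. For the two bonds of the methyl carbon C1, at the transition state the bonds that form or break have gone through about the same share of their change in bond order: 41% to 54%. A synchronicity of 1 would mean that the bonds that form or break (C6-C1 and C1-C5) have all gone through the same share of their change in bond order at the transition state; it is 0.86, and the bonds that only change their order are not counted in it. Reactant end of the path, transition state, product end: in that order, the sum of the Wiberg orders of the changing bonds that end at one atom: C1 (C6-C1 and C1-C5): 1.03, 0.89, 1.01, the transition state's the lowest of the three. Of every 100 labelled atoms, in the steps computed for this set as this one was, that have two or more changing bonds and are more negative at the transition state than at either end of the path, the sum of these bonds' orders is lowest at the transition state, by 0.10 or more against both ends, in 95, neither lowest nor highest by that much in 5, and highest in 0; C1 is one of the 95 with the lowest sum at the transition state. For this transfer of the methyl group along the chain the calculation gives a 48.2 kcal/mol barrier in electronic energy above the minimum at the reactant end of the path at ωB97M-V/def2-TZVP//B3LYP-D3(BJ)/def2-SVP in the gas phase.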